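`CC(C)[C:1]#[N+:7][O-:2].C[C:6](C)=[CH2:9]>>CC(C)[C:1]1=[N:7][O:2][CH2:9][C:6]1(C)C`

`CC(C)[C:1]#[N+:7][O-:2].C[C:6](F)=[CH2:9]>>CC(C)[C:1]1=[N:7][O:2][CH2:9][C@:6]1(C)F`

The two reactions drawn here belong to one class: read from left to right, each is a 1,3-dipolar cycloaddition of a nitrile oxide to an alkene.

The single change between the two structures is one group on C6: the methyl member has a methyl group there, and the fluoro member has a fluorine atom. C6 also bears a methyl group in both members. Both members share one nitrile oxide, the isopropyl compound: C1 bears the isopropyl group and is triply bonded to N7, which carries a formal positive charge and is bonded to O2, which carries a formal negative charge. The alkene of each member has a C6-C9 double bond, with C9 as its methylene end; in the methyl member this alkene is isobutene. Two bonds form: C1-C6 and O2-C9. C1-N7 drops to a double bond, and C6-C9 drops to a single bond. No pair of atoms bonded in the reactants comes apart. The changed group stands directly on C6, an atom of the new bond C1-C6. Each product is an isoxazoline, a ring of five atoms running C1, N7, O2, C9, C6, with the isopropyl group still on C1. In the ring, C9 is a methylene group; C6 bears two methyl groups in the product of the methyl member, and one methyl group and one fluorine atom in the product of the fluoro member.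

One set of geometries, from B3LYP-D3(BJ)/def2-SVP, serves both levels; for either member a barrier is the height above the separated molecules; electronic energy and the gas phase apply to every barrier here; no lower barrier is named where the two lie within 1.0 kcal/mol. The barriers at B3LYP/def2-SVP are 21.2 kcal/mol for the methyl member and 21.3 kcal/mol for the fluoro member; at 0.1 kcal/mol apart the two are too close to call. The methyl member comes to a barrier of 12.8 kcal/mol at B3LYP-D3(BJ)/def2-SVP, the fluoro member to one of 14.2 kcal/mol: the two lie 1.4 kcal/mol apart, and the methyl member has the lower barrier. With the change of level the methyl member's barrier moves by -8.4 kcal/mol and the fluoro member's by -7.1 kcal/mol; with its sign, as the fluoro member's barrier less the methyl member's, the gap reads +0.1 kcal/mol and then +1.4 kcal/mol: a move of 1.3 kcal/mol. Among 781 counted pairs that 884 reactions of the class form, the median size of a barrier's move is 7.6 kcal/mol, that of a gap's move 0.5 kcal/mol; 1.2 kcal/mol or less is the move of eight gaps in ten; where the gap is called at B3LYP/def2-SVP, in 420 pairs, the order holds at B3LYP-D3(BJ)/def2-SVP in 353, turns in 8 and is too close to call in 59; this pair is among those counted. When a further pair of the class is taken up, what the gap is at B3LYP/def2-SVP serves as the estimate at B3LYP-D3(BJ)/def2-SVP, and eight of ten stay within 1.2 kcal/mol of that; a single barrier is another matter: its median move, 7.6 kcal/mol, is at least twice the gap's, 0.5 kcal/mol; these numbers leave aside how near either level comes to the truth. With 1.3 kcal/mol, the move of this pair's gap lies beyond the allowance of 1.2 kcal/mol; too close to call at B3LYP/def2-SVP, the pair's order is called at B3LYP-D3(BJ)/def2-SVP: the methyl member has the lower barrier.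

How often such an estimate holds was counted on some computed cases of the class; for further cases it may hold less often.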